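`Clc1ccc([C:4]#[N+:8][S-:1])cc1.c1coc([C:2]#[CH:7])c1>>Clc1ccc(-[c:4]2[n:8][s:1][cH:7][c:2]2-c2ccco2)cc1`

`Clc1ccc([C:4]#[N+:8][S-:1])cc1.C[C:2]#[CH:7]>>C[c:2]1[c:4](-c2ccc(Cl)cc2)[n:8][s:1][cH:7]1`

Read from left to right, both reactions drawn here are of one class: each is a 1,3-dipolar cycloaddition of a nitrile sulfide to an alkyne.

The single change between the two structures lies in the alkyne: the 2-furyl member carries a 2-furyl group on C2, and the methyl member carries a methyl group on that same atom. The partner of the alkyne is one and the same nitrile sulfide in both members. In this molecule, C4 is triply bonded to N8 and N8 is joined to S1, with a formal positive charge on N8 and a formal negative charge on S1. C4 also bears a phenyl ring with a chlorine in the para position. Each alkyne is terminal: C2 is triply bonded to C7, and C7 bears a hydrogen. The furan is a five-membered ring with one oxygen, attached through the ring carbon next to that oxygen. The alkyne of the methyl member is propyne. In both members two bonds form, C4-C2 and S1-C7, and no bond breaks as drawn. C4-N8 and C2-C7, drawn triple in the reactants, are ring bonds of the product. The changed group sits directly on a reacting atom, as C2 gains the new bond to C4. Each product is an isothiazole, a five-membered ring with sulfur and nitrogen as neighbours. Its atoms run S1, N8, C4, C2, C7 around the ring, with the para-chlorophenyl group on C4 and the hydrogen on C7.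

Both members' barriers are counted from the separated molecules; the energies at both levels rest on the geometries optimised at B3LYP-D3(BJ)/def2-SVP; which barrier is the lower is said only for gaps over 1.0 kcal/mol; the numbers compared are electronic energies in the gas phase.

For the 2-furyl member the barrier at B3LYP/def2-SVP is 17.5 kcal/mol, for the methyl member it is 17.9 kcal/mol: 0.4 kcal/mol apart, and so too close to call.

At B3LYP-D3(BJ)/def2-SVP one finds a barrier of 5.7 kcal/mol for the 2-furyl member and of 9.9 kcal/mol for the methyl member, a gap of 4.2 kcal/mol with the 2-furyl member as the lower.

Going from B3LYP/def2-SVP to B3LYP-D3(BJ)/def2-SVP, the barrier of the 2-furyl member moves by -11.8 kcal/mol, that of the methyl member by -8.0 kcal/mol; with its sign, as the methyl member's barrier less the 2-furyl member's, the gap reads +0.4 kcal/mol and then +4.2 kcal/mol: a move of 3.8 kcal/mol.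

For the 312 pairs counted in this class, which 247 reactions make up, by size, the median move is 7.7 kcal/mol for a barrier and 0.3 kcal/mol for a gap, and eight gaps of ten move by 0.8 kcal/mol or less; where the gap is called at B3LYP/def2-SVP, in 111 pairs, the order holds at B3LYP-D3(BJ)/def2-SVP in 79, turns in 5 and is too close to call in 27; the count takes in this pair too.

For a further pair of this class, carry the gap over from B3LYP/def2-SVP to B3LYP-D3(BJ)/def2-SVP unchanged and allow 0.8 kcal/mol, which covers eight cases of ten; against a gap's 0.3 kcal/mol, a barrier's own median move is 7.7 kcal/mol: twice as much or more; the 0.8 kcal/mol comes from the spread of the gaps' moves and says nothing of the error of either level.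

With 3.8 kcal/mol, the move of this pair's gap lies beyond the allowance of 0.8 kcal/mol; too close to call at B3LYP/def2-SVP, the pair's order is called at B3LYP-D3(BJ)/def2-SVP: the 2-furyl member has the lower barrier.

How often such an estimate holds was counted on some computed cases of the class; for further cases it may hold less often.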